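`Fc1c(F)c(F)c([C:7]#[N+:2][S-:3])c(F)c1F.CC(C)(C)[C:9]#[CH:5]`

On one partner a pentafluorophenyl ring sits on C7, and C7 is triply bonded to N2, which has a single bond to S3. The aryl ring carries five fluorines, on every position other than the one bonded to C7. The three-atom chain is drawn with a formal plus charge on N2 and a formal minus charge on S3. On the other partner a tert-butyl group sits on C9, and the terminal carbon C5 carries a hydrogen. The reaction as drawn is `Fc1c(F)c(F)c([C:7]#[N+:2][S-:3])c(F)c1F.CC(C)(C)[C:9]#[CH:5]>>CC(C)(C)[c:9]1[s:3][n:2][c:7](-c2c(F)c(F)c(F)c(F)c2F)[cH:5]1`.

Now walk round the ring of the product. S3 is still bonded to N2, and S3 now also holds C9, the carbon with the tert-butyl group. N2 is still bonded to C7, and C7 keeps its pentafluorophenyl ring. C7 is now bonded to C5, the carbon with the hydrogen, and C5 is still bonded to C9. The product is a five-membered ring of one sulfur, one nitrogen and three carbons, an isothiazole. Two bonds form: C7-C5 and S3-C9. Both triple bonds of the reactants, C7-N2 and C5-C9, are ring bonds in the product. The reaction as drawn has one orientation: C9 goes to sulfur and C5 goes to C7. The tert-butyl group therefore ends up next to sulfur, the pentafluorophenyl ring next to nitrogen, and C5 with its hydrogen stands between the two substituted carbons. Nothing leaves: every atom of the two reactants ends up in the product. For a chemist planning this ring, the next question is the height of the barrier on the way there.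

No structure was relaxed in a solvent: each number there rests on single points at the gas-phase geometries and is set against the gas phase; energies are electronic, at B3LYP-D3(BJ)/def2-SVP, the barrier counted from the complex of the two partners; 0.5 kcal/mol or less counts as about the same. The calculation gives this step a barrier of 14.6 kcal/mol in the gas phase. The two bonds being made in this step are C7-C5 and S3-C9. For acetonitrile, the conductor-like model raises the barrier by 1.0 kcal/mol; SMD raises it by 1.4 kcal/mol. For toluene, the conductor-like model raises the barrier by 0.5 kcal/mol; SMD raises it by 0.8 kcal/mol: the first counts as about the same as in the gas phase. Sulfur and C7 are the two ends of the chain that takes up the alkyne. Between the two solvents in the conductor-like model the barrier differs by 0.5 kcal/mol, which counts as about the same. C5 bears the hydrogen and C9 bears the tert-butyl group. The charges are IAO charges. The labelled atoms are C7, N2 and S3 of the chain and C5 and C9 of the alkyne; at them C7-C5 and S3-C9 form, and C7-N2 and C5-C9 are drawn as triple bonds in the reactants and as ring bonds in the product. At the transition state the labelled atoms bear about as much charge, signs aside, as at the reactant end of the path. Of every 100 steps computed alike whose labelled atoms bear about as much charge, signs aside, at the transition state, acetonitrile in the conductor-like model lowers the barrier in 46, leaves it about the same in 36 and raises it in 18: this step is one of the 18 with the higher barrier; in SMD acetonitrile raises this step's barrier.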